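`Fc1cc(F)cc([C:7]#[N+:4][S-:9])c1.FC(F)(F)[C:5]#[CH:3]`

Two bonds have to be made, C7-C3 forms and S9-C5 forms, and each of them joins one molecule to the other. Two bonds drawn as triple bonds give up that status in the same reaction: C7-N4 and C3-C5 both end up as bonds of a new ring. No bond is marked as breaking outright. The whole change, with its labels, is `Fc1cc(F)cc([C:7]#[N+:4][S-:9])c1.FC(F)(F)[C:5]#[CH:3]>>Fc1cc(F)cc(-[c:7]2[n:4][s:9][c:5](C(F)(F)F)[cH:3]2)c1`.

Take the dipole partner, `Fc1cc(F)cc(C#[N+][S-])c1`, labelled `Fc1cc(F)cc([C:7]#[N+:4][S-:9])c1`. It is a three-atom chain of carbon, nitrogen and sulfur hanging from a benzene ring. C7 is the carbon of that chain, and it carries the ring. N4 stands in the middle with a formal positive charge, and S9 stands at the end with a formal negative charge. The benzene ring has two fluorine atoms, each meta to the carbon that holds C7. Neither fluorine sits on a reacting atom.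

The other partner is the alkyne `C#CC(F)(F)F`, labelled `FC(F)(F)[C:5]#[CH:3]`. Its two reacting carbons are C3, which carries one hydrogen, and C5, which carries the trifluoromethyl group.

The product is the isothiazole `Fc1cc(F)cc(-[c:7]2[cH:3][c:5](C(F)(F)F)[s:9][n:4]2)c1`. This molecule holds a five-membered ring made of one sulfur, one nitrogen and three carbons. Walking round that ring from C7, the path goes to N4, then S9, then C5, then C3, and back to C7. N4 and S9 stay bonded to each other throughout the drawn change. The difluorophenyl group stays on C7, now a ring carbon next to N4 and C3. The trifluoromethyl group stays on C5, now next to S9. The hydrogen stays on C3, which stands between the two substituted ring carbons.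

41 reactions that we have computed ourselves make up a card of this reaction's class: each, as drawn, a 1,3-dipolar cycloaddition of a nitrile sulfide to an alkyne, each with a path that joins its two ends; all of them are computed here along the path that bonds the substituted carbon of the alkyne to the sulfur end of the dipole, and pair a nitrile sulfide with a terminal alkyne. The level is ωB97M-V/def2-TZVP//B3LYP-D3(BJ)/def2-SVP in the gas phase, the energies are electronic, and a barrier counts from the separated molecules. From 5.6 kcal/mol to 11.5 kcal/mol run the middle eight tenths of the card's barriers; the median of all is 8.4 kcal/mol. How far such an estimate carries, the members show: left out in turn and given the median of the others, they are missed by 1.9 kcal/mol on the mean; for 44% of them the estimate lies within two kcal/mol. For this reaction the estimate, the median of the other members, is 8.5 kcal/mol. The barrier from the calculation itself is 7.8 kcal/mol. This barrier lies inside the span in which eight of ten of the card's barriers lie. The estimate missed by 0.7 kcal/mol, too high; that is smaller than the card's mean error of 1.9 kcal/mol. At the saddle point, for C7-C3 eight of ten of the card's reactions have 2.16 Å to 2.36 Å, the card estimates 2.24 Å, and the calculation gives 2.35 Å; for S9-C5 eight of ten of the card's reactions have 2.71 Å to 3.32 Å, the card estimates 2.85 Å, and the calculation gives 2.72 Å. The saddle point is early, judged by how far the bond changes have come.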